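For this step, `O=C(Nc1ccccc1F)Nc1ccc2c([c:1]1[O-:7])S(=O)(=O)CC=C2.[CH3:8][Br:2]>>O=C(Nc1ccccc1F)Nc1ccc2c([c:1]1[O:7][CH3:8])S(=O)(=O)CC=C2.[Br-:2]`, how high is the barrier, and how long are O7-C8 and C8-Br2 at the transition state?

At first sight the forecaster pictured O7 attacking C8 from the side opposite Br2. It judged the open methyl carbon and the good leaving group to favour a low barrier. Then the forecaster reasoned that the aryl oxygen would be a much weaker nucleophile than a simple alkoxide. Its charge was thought to be spread into the ring and further stabilised by the neighbouring sulfonyl group. The forecaster assumed that the urea hydrogen next to O7 made an internal contact with that oxygen. That contact would have to weaken as the oxygen turned its lone pair toward C8. The barrier should therefore be higher than for a bare phenoxide. For the geometry, the forecaster reasoned that the stabilised oxygen was a poor donor. Such a donor would need a stretched carbon-bromine bond at the transition state. The forming oxygen-carbon bond should also be long there.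

Now let us go through the calculation patiently, beginning with what the drawings themselves tell us. As drawn, from left to right, this step is a displacement of halide from an alkyl halide by an aryloxide. In the reactants O7 carries the negative charge and stands on C1, and C1 sits between the ring carbon bearing the urea nitrogen and the ring carbon bearing the sulfonyl sulfur. C8 is the methyl carbon, bonded to Br2. In the products O7 is bonded to both C1 and C8, and bromide stands apart as an ion.

Your first question was about the energy. No DFT was run here: OrbMol v2 is a neural network potential fitted to ωB97M-V/def2-TZVPD data; only one starting conformer was followed. Here the level is OrbMol v2 in the gas phase, energies are told in electronic energy and a barrier is measured from the complex of the two partners, save where something else is named. The step has a 20.3 kcal/mol barrier. The blind forecast of 18.0 kcal/mol for the barrier proved 2.3 kcal/mol too low.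

Next comes the structure of the saddle point. The three reacting atoms O7, C8 and Br2 define an angle O7-C8-Br2 of 175° at the transition state. Before we read the bonds, one convention: bond orders are Wiberg bond orders from GFN2-xTB and charges are GFN2-xTB charges, on the potential's geometries. The saddle point carries an O7-C8 bond order of 0.45 at the transition state and a C8-Br2 bond order of 0.44. The oxygen's bond to the ring appears there as well, with a C1-O7 bond order of 1.24. The substrate has given up charge at the transition state, and the bromomethane has taken up charge at the transition state.

Now for the lengths you asked about, one bond at a time. The reactant side has C8-Br2 measuring 1.95 Å at the reactant end of the path, and the saddle point has C8-Br2 measuring 2.54 Å at the transition state. The forecast of 2.33 Å for C8-Br2 proved 0.21 Å too short. On the oxygen side, the product has O7-C8 measuring 1.44 Å at the product end of the path, and the saddle point has O7-C8 measuring 1.89 Å at the transition state. The forecast of 2.02 Å for O7-C8 proved 0.13 Å too long, which counts as a hit.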